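Which number is the barrier of this step, when one saddle point can be quoted in several ways?

Let us begin with the drawing: `Fc1c[c:9]2c(cc1-c1ccoc1)[c:2]([C:4](=[O:5])[O-:8])[n:3][o:6]2>>[O:5]=[C:4]=[O:8].Fc1c[c:9]([O-:6])c([C:2]#[N:3])cc1-c1ccoc1`. C2 carries the carboxylate group through C4, whose two oxygens are O5 and O8, and the formal negative charge stands on O8. C2 is also joined to N3, N3 is joined to O6, and O6 is bonded to C9 of the benzene ring. That same benzene ring carries a fluorine and, on the neighbouring carbon, a furan ring. Neither of these groups is bonded directly to a reacting atom. On the right of the arrow, C4 appears in carbon dioxide, C2 and N3 make up a cyano group, and O6 bears the negative charge on C9. C4-C2 breaks and N3-O6 breaks.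

The step drawn here, read from left to right, is a Kemp decarboxylation, in which a 1,2-benzisoxazole-3-carboxylate loses carbon dioxide as the N-O bond breaks, drawn as one step.

What stays open is the height of the saddle point between these two ends. How high is it? How does that height read in each kind of energy? And from which point is it counted?

For this answer, energies are given in electronic energy at ωB97M-V/def2-TZVP//B3LYP-D3(BJ)/ma-def2-SVP (with p functions on hydrogen) in a conductor-like polarizable continuum model of acetonitrile and a barrier is counted from the reactant at its lowest located minimum, unless something else is named; the geometries were optimised in that medium too. On that footing, the step has a barrier that comes to 26.6 kcal/mol in electronic energy above the reactant at its lowest located minimum at ωB97M-V/def2-TZVP//B3LYP-D3(BJ)/ma-def2-SVP (with p functions on hydrogen) in a conductor-like polarizable continuum model of acetonitrile.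

Now take the kinds of energy one at a time. With zero-point energy included, the same saddle point has a barrier that comes to 23.9 kcal/mol in electronic energy with zero-point energy above the reactant at its lowest located minimum at ωB97M-V/def2-TZVP//B3LYP-D3(BJ)/ma-def2-SVP (with p functions on hydrogen) in a conductor-like polarizable continuum model of acetonitrile. Enthalpy is the next kind, and for it the calculation gives a barrier that comes to 24.3 kcal/mol in enthalpy above the reactant at its lowest located minimum at ωB97M-V/def2-TZVP//B3LYP-D3(BJ)/ma-def2-SVP (with p functions on hydrogen) in a conductor-like polarizable continuum model of acetonitrile.

The free energy of activation is the difference in free energy between the transition state and the reactant, the quantity that rate theory takes up for a step.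

In the harmonic treatment, the saddle point has a barrier that comes to 23.9 kcal/mol in free energy (harmonic, 1 atm) above the reactant at its lowest located minimum at ωB97M-V/def2-TZVP//B3LYP-D3(BJ)/ma-def2-SVP (with p functions on hydrogen) in a conductor-like polarizable continuum model of acetonitrile. The treatment of the low modes brings us to a barrier that comes to 23.7 kcal/mol in free energy (low modes after Grimme, 1 atm) above the reactant at its lowest located minimum at ωB97M-V/def2-TZVP//B3LYP-D3(BJ)/ma-def2-SVP (with p functions on hydrogen) in a conductor-like polarizable continuum model of acetonitrile. The standard state is the last choice on this road. The other standard state appears in a barrier that comes to 23.9 kcal/mol in free energy (harmonic, 1 M) above the reactant at its lowest located minimum at ωB97M-V/def2-TZVP//B3LYP-D3(BJ)/ma-def2-SVP (with p functions on hydrogen) in a conductor-like polarizable continuum model of acetonitrile. It appears as well in a barrier that comes to 23.7 kcal/mol in free energy (low modes after Grimme, 1 M) above the reactant at its lowest located minimum at ωB97M-V/def2-TZVP//B3LYP-D3(BJ)/ma-def2-SVP (with p functions on hydrogen) in a conductor-like polarizable continuum model of acetonitrile.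

Now the starting point of the count. One molecule enters this step, with no partner beside it. The minimum at the reactant end of the path is a starting point of its own, and from it the step has a barrier that comes to 26.6 kcal/mol in electronic energy above the minimum at the reactant end of the path at ωB97M-V/def2-TZVP//B3LYP-D3(BJ)/ma-def2-SVP (with p functions on hydrogen) in a conductor-like polarizable continuum model of acetonitrile.

Where does the step lead? The step has a reaction energy of -26.2 kcal/mol in electronic energy between the minima at the two ends of the path at B3LYP-D3(BJ)/ma-def2-SVP (with p functions on hydrogen) in a conductor-like polarizable continuum model of acetonitrile. It also has a reaction energy of -27.6 kcal/mol in electronic energy between the minima at the two ends of the path at ωB97M-V/def2-TZVP//B3LYP-D3(BJ)/ma-def2-SVP (with p functions on hydrogen) in a conductor-like polarizable continuum model of acetonitrile.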